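In `C[N+:2](=[CH2:3])[N-:5]C(=O)C(F)(F)F.C/[CH:8]=[CH:7]\CC#N>>C[N:2]1[CH2:3][C@H:8](C)[C@H:7](CC#N)[N:5]1C(=O)C(F)(F)F`, the bonds to be made are C3-C8 and N5-C7, while C3-N2 and C8-C7 each drops to a single bond. The step drawn here, read from left to right, is a 1,3-dipolar cycloaddition of an azomethine imine to an alkene. The first molecule on the left, `C[N+:2](=[CH2:3])[N-:5]C(=O)C(F)(F)F`, contains a chain of three atoms, C3, N2 and N5. C3 is a methylene carbon, doubly bonded to N2. N2 carries a methyl group and a formal positive charge. N5, bonded to N2, carries a formal negative charge and a trifluoroacetyl group, attached through its carbonyl carbon. The second molecule on the left, `C/[CH:8]=[CH:7]\CC#N`, is an open chain with a cis double bond between C7 and C8. C8 carries a methyl group and one hydrogen, and C7 carries a cyanomethyl group and one hydrogen. The methyl and cyanomethyl groups stand on the same side of that double bond as drawn. The right side shows one molecule, `C[N:2]1[CH2:3][C@H:8](C)[C@H:7](CC#N)[N:5]1C(=O)C(F)(F)F`, which contains the atoms of both starting molecules. Its ring has five members: two neighbouring nitrogen atoms and three carbon atoms. Within this ring, C3 is joined to N2 and C8, C8 to C7, C7 to N5, and N5 to N2. The formal charges on N2 and N5 are absent from the product. C7 and C8 are stereocentres in the product, each with the configuration given in the drawing. A reaction energy is the difference between the separate, relaxed molecules of the two sides; the geometries come from B3LYP-D3(BJ)/def2-SVP and stay the same at both levels; electronic energies in the gas phase are used throughout. The reaction energy of this step is -34.1 kcal/mol at B3LYP/def2-SVP, -45.8 kcal/mol at B3LYP-D3(BJ)/def2-SVP: a shift of -11.7 kcal/mol. In this class, with 238 steps counted, the shift has its median at -8.8 kcal/mol; -10.7 kcal/mol to -7.3 kcal/mol holds eight of ten; this step is among those counted and lies under that span. As to a further step of the class, the class's rule gives that step's reaction energy at B3LYP-D3(BJ)/def2-SVP as the one at B3LYP/def2-SVP less 8.8 kcal/mol, allowing 1.9 kcal/mol (how far that span reaches from its median); the margin tells how well the one level can stand in for the other in this class, not how accurate either is. Worked on this step, -34.1 kcal/mol less 8.8 kcal/mol makes -42.9 kcal/mol; at B3LYP-D3(BJ)/def2-SVP the calculation gives -45.8 kcal/mol; the two values lie 2.9 kcal/mol apart, outside the margin.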